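Which bonds have to be made and broken in `Clc1ccc([C:7]#[N+:1][S-:4])cc1.c1csc([C:8]#[CH:5])c1>>Clc1ccc(-[c:7]2[n:1][s:4][c:8](-c3cccs3)[cH:5]2)cc1`? As drawn, from left to right, this step is a 1,3-dipolar cycloaddition of a nitrile sulfide to an alkyne. You have two bonds to make: C7-C5 and S4-C8. None has to be broken outright, and no atom leaves either molecule. Two further bonds change in order, C7-N1 and C5-C8: each is drawn as a triple bond in its reactant and as a ring bond in the product.

What are you starting from? The nitrile sulfide is `[S-:4][N+:1]#[C:7]c1ccc(Cl)cc1`. Read its chain as C7, N1, S4: C7 is triply bonded to N1, N1 carries the formal positive charge, and S4, at the end of the chain, carries the formal negative charge. C7 bears a phenyl ring with a chlorine opposite the point of attachment. The alkyne is `[CH:5]#[C:8]c1cccs1`. Its terminal carbon, C5, bears one hydrogen. Its inner carbon, C8, bears a thiophene ring, joined through the ring carbon next to the ring sulfur.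

Which end meets which? As drawn, the carbon end of the nitrile sulfide, C7, bonds to the terminal alkyne carbon C5, and the sulfur end, S4, bonds to the inner carbon C8, the one with the thiophene.

What is new in `Clc1ccc(-[c:7]2[cH:5][c:8](-c3cccs3)[s:4][n:1]2)cc1`? You now have a five-membered ring of C7, N1, S4, C8 and C5, and the formal charges are gone. On this ring, C7 bears the chlorophenyl group, C8 bears the thiophene, and C5 bears its hydrogen.

Barriers from the separated molecules, in electronic energy, in the gas phase, on geometries optimised at B3LYP-D3(BJ)/def2-SVP. The barrier of this step: 6.9 kcal/mol at B3LYP-D3(BJ)/def2-SVP; 9.3 kcal/mol at B3LYP-D3(BJ)/def2-TZVP; the move, +2.4 kcal/mol. Eight of ten of the 298 steps of its class computed alike show a move between +1.8 kcal/mol and +3.4 kcal/mol, with a median of +2.4 kcal/mol: this step lies inside that span. Add the class's median to a barrier at B3LYP-D3(BJ)/def2-SVP: in eight of ten or more of these steps the sum lay within 1.0 kcal/mol of the barrier at B3LYP-D3(BJ)/def2-TZVP; on a next step of the class allow for as much. On this step itself 6.9 kcal/mol with the median added gives 9.3 kcal/mol, 0.0 kcal/mol from the 9.3 kcal/mol at B3LYP-D3(BJ)/def2-TZVP: within that allowance.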